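Take nothing on trust, and begin at the reactant end of the path, where each bond is as drawn on the left. The step as drawn is `CCC[NH2+:8][BH3-:1].C[C:5](CC(F)(F)F)=[O:2]>>CCC[NH:8][BH2:1].C[C@@H:5](CC(F)(F)F)[OH:2]`. As drawn, from left to right, this step is a transfer of two hydrogens from an amine borane to a carbonyl group.

Read the two partners atom by atom. In the amine borane, N8 carries a propyl chain, H8 and one further hydrogen and is bonded to B1, which carries H1 and two further hydrogens. The formal charges sit here: plus on N8, minus on B1. In the ketone, C5 is double-bonded to O2 and carries a methyl group and a methylene group that leads on to the trifluoromethyl group. The drawing fixes which bonds must change. H8-N8 and B1-H1 break; H8-O2 and H1-C5 form. H8 passes from N8 to O2, and H1 passes from B1 to C5. C5-O2 drops to a single bond. On the right, neither N8 nor B1 bears a formal charge, and B1 is still bonded to N8.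

Before trusting any number, fix its terms. Here the level is B3LYP-D3(BJ)/def2-SVP in the gas phase, energies are told in electronic energy and a barrier is measured from the complex of the two partners, save where something else is named. Bond orders are Wiberg bond orders in the IAO basis and charges are IAO charges. Along the path the bonds change in one stage.

Where, then, does the transition state lie on the way from one end to the other? The transition state lies at 35% of the stretch of the path in which the bonds change. And at that point, how do H8 and H1 stand between the atoms that give them up and the atoms that take them? The point at 35% of the stretch of the path in which the bonds change has an electronic energy at B3LYP-D3(BJ)/def2-SVP in the gas phase of 12.5 kcal/mol above the complex of the two partners, with 1.37 Å for H8-O2 (bond order 0.28), 1.36 Å for H1-C5 (0.45), 1.14 Å for H8-N8 (0.60), 1.39 Å for B1-H1 (0.48).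

How high is the barrier, and does a second level put it at the same height? The calculation gives a 12.5 kcal/mol barrier at B3LYP-D3(BJ)/def2-SVP in the gas phase, in electronic energy, above the complex of the two partners, and beside it stands a 17.2 kcal/mol barrier at ωB97M-V/def2-TZVP//B3LYP-D3(BJ)/def2-SVP in the gas phase, in electronic energy, above the complex of the two partners.

Are B1-H1 and H1-C5 matched at the transition state? At the transition state, B1-H1 and H1-C5 are about equally far along. How does H1-C5 compare with the bonds at H8? At the transition state, H1-C5 is further along than H8-O2, and H1-C5 is further along than H8-N8 at the transition state. Does B1-H1 stand the same way against them? At the transition state, B1-H1 is further along than H8-O2, and B1-H1 is further along than H8-N8 at the transition state. Is this transition state early or late, and by which measure? Judged by how far the bond changes have come at the transition state, 39% on average (under 40% early, over 60% late), the transition state is early; the per cent of the stretch says where it lies on the way, which is another measure.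

Now H8 and H1 once more, at a point beyond the transition state: how much of H8-N8 and B1-H1 remains, and where does the energy stand? The point at 97% of the stretch of the path in which the bonds change has an electronic energy at B3LYP-D3(BJ)/def2-SVP in the gas phase of 8.4 kcal/mol below the complex of the two partners, with 0.97 Å for H8-O2 (bond order 0.80), 1.11 Å for H1-C5 (0.88), 1.98 Å for H8-N8 (0.06), 2.02 Å for B1-H1 (0.05).

The path goes on beyond the point at 97% of that stretch: the energy there is still 4.6 kcal/mol above the minimum at the product end of the path. For the step, the calculation finds a reaction energy of -13.0 kcal/mol at B3LYP-D3(BJ)/def2-SVP in the gas phase, in electronic energy, between the minima at the two ends of the path.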